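`N#C[C:5]1(C#N)[CH2:1][N:2]1c1ccc(-c2c(F)c(F)c(F)c(F)c2F)cc1`

C5-C1 breaks and N2-C1 rises to a double bond, and those are the two bond changes in `N#C[C:5]1(C#N)[CH2:1][N:2]1c1ccc(-c2c(F)c(F)c(F)c(F)c2F)cc1>>N#C[C-:5](C#N)[N+:2](c1ccc(-c2c(F)c(F)c(F)c(F)c2F)cc1)=[CH2:1]`. No new connection appears between atoms that started apart.

The starting material, `N#CC1(C#N)CN1c1ccc(-c2c(F)c(F)c(F)c(F)c2F)cc1`, is a three-membered ring of two carbons and one nitrogen. With its labels it reads `N#C[C:5]1(C#N)[CH2:1][N:2]1c1ccc(-c2c(F)c(F)c(F)c(F)c2F)cc1`. Each corner of the ring carries something different. C5 carries two cyano groups and has no hydrogen. C1 is a plain methylene with two hydrogens. N2 carries the aryl group. That aryl group is a benzene ring, joined to N2 at one end and, at the para position, to a pentafluorophenyl ring, a second benzene ring with a fluorine on each of its five free carbons.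

The product, `[CH2:1]=[N+:2](c1ccc(-c2c(F)c(F)c(F)c(F)c2F)cc1)[C-:5](C#N)C#N`, has lost the ring. The three former ring atoms now make an open chain, with N2 in the middle, C1 at one end and C5 at the other. N2 and C5 stay joined by a single bond. As drawn, N2 has a plus charge and C5 a minus charge. C1 keeps both hydrogens and ends up as a methylene end. Both cyano groups stay on C5, now the carbon with the minus charge. The aryl group stays on N2, with the pentafluorophenyl ring still at its para position.

Counting bonds at each atom is a quick check on the drawing, with a double bond counted as two. N2 has three bonds in the ring compound and four in the product, and the plus charge records that. C5 has four in the ring compound and three in the product, and the minus charge records that. C1 has four on both sides. The starting material and the product are isomers, the same atoms joined in a new way.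

A card of this reaction's class is counted over 49 reactions that we have computed ourselves, each with a path that joins its two ends; each is, as drawn, a ring opening of an aziridine to an azomethine ylide; all of them start from an aziridine-2,2-dicarbonitrile with an aryl or hetaryl group on nitrogen; this reaction, of which the same holds, is not among them. Energies are electronic energies at ωB97M-V/def2-TZVP//B3LYP-D3(BJ)/def2-SVP in the gas phase; a barrier counts from the minimum at the reactant end of the path. The card's barriers have a median of 32.6 kcal/mol, which is the card's estimate for this reaction; eight of ten lie between 32.1 kcal/mol and 33.5 kcal/mol. How far such an estimate carries, the members show: left out in turn and given the median of the others, they are missed by 0.6 kcal/mol on the mean; for 98% of them the estimate lies within two kcal/mol. This reaction's calculated barrier is 32.9 kcal/mol. Against the card's middle eight tenths this barrier lies inside the span. At 0.3 kcal/mol too low, the estimate's miss is about as large as the card's mean error of 0.6 kcal/mol. At the saddle point, C5-C1: between 2.00 Å and 2.02 Å in eight of ten of the card's reactions, 2.01 Å in their median, which is the estimate, 2.01 Å in the calculation, 0.00 Å apart. Judged by how far the bond changes have come, the transition state is central.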